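I take the drawing as it stands: `n1c2ccc(cc2sc1-c1ccc(NC(=O)c2[c:7]([O-:9])c3CCCCc3n(Cc3ccco3)c2=O)cc1)C.[CH3:4][Cl:6]>>n1(c(c([c:7](c2CCCCc12)[O:9][CH3:4])C(Nc1ccc(-c2sc3c(ccc(c3)C)n2)cc1)=O)=O)Cc1ccco1.[Cl-:6]`. O9 carries the negative charge and sits on C7, a ring carbon. One ring neighbour of C7 bears the amide group; the other is shared with a fused saturated ring. On the other side, C4 is a methyl carbon with Cl6 on it. In the product O9 is bonded to C4, and Cl6 stands alone as chloride. I write down the change: O9-C4 forms, C4-Cl6 breaks. The drawing shows a halide displacement at carbon by an aryloxide.

I want the barrier, and I have questions. What kind of energy do I quote? From where do I count? How far apart do the answers lie?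

For all that follows, barriers start from the isolated molecules, in gas-phase electronic energy, if nothing else is said. The origin of energies and structures is OrbMol v2, which is a neural network potential.

I begin with the bare electronic energy. The saddle point has a barrier of 21.3 kcal/mol, in electronic energy, above the separated molecules. I move on to free energy. The treatment of low modes after Grimme gives each vibration an entropy between that of a harmonic oscillator and that of a free rotor, and the softer the vibration, the closer to the rotor, while zero-point energy and enthalpy stay harmonic. In free energy the saddle point has a barrier of 33.4 kcal/mol, in free energy (low modes treated after Grimme, 298 K, 1 atm), above the separate molecules. In free energy, the barrier counted from the separate molecules stands 12.1 kcal/mol higher than in electronic energy. The path started from one initial conformer.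

I commit to that and turn to the second question. Where does the count begin? Two partners give two zeros. In electronic energy the same saddle point has a barrier of 31.3 kcal/mol, in electronic energy, above the partners' complex. From the two partners' complex the electronic barrier is 10.0 kcal/mol higher than from the separate molecules. I put free energy on this zero too. There the saddle point has a barrier of 32.6 kcal/mol, in free energy, above the two partners' complex. The potential imitates ωB97M-V with def2-TZVPD.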